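`CN(C)c1ccc([C@H]2C[C:4](=[O:1])c3cc(Br)cc(Br)c3N2)cc1.[RuH:5]<-1<-2<-3<-4<-5<-6([O]CC[NH:3]1C)<-[cH]1[cH]6[cH]5[cH]4[cH]3[cH]12`

A: The organic partner is a dibromoquinolinone, a ketone whose carbonyl C4-O1 lies in a six-membered ring fused to a dibrominated benzene ring, with a dimethylaminophenyl group on the ring carbon bonded to the ring nitrogen, and it meets a ruthenium complex here: `CN(C)c1ccc([C@H]2C[C:4](=[O:1])c3cc(Br)cc(Br)c3N2)cc1.[RuH:5]<-1<-2<-3<-4<-5<-6([O]CC[NH:3]1C)<-[cH]1[cH]6[cH]5[cH]4[cH]3[cH]12>>CN(C)c1ccc([C@H]2C[C@H:4]([OH:1])c3cc(Br)cc(Br)c3N2)cc1.[Ru:5]<-1<-2<-3<-4<-56([O]CC[N:3]6C)<-[cH]6[cH]5[cH]1[cH]2[cH]3[cH]46`

B: Where is that ketone bound? At the start and at the end the two drawn molecules lie together as a single complex.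

A: And what does the metal carry? At the start Ru5 holds benzene and an amino alkoxide. H5 sits on Ru5, and H3 sits on N3, the amine end of that ligand, which forms a five-membered ring with Ru5 and the alkoxide oxygen and carries a methyl group.

B: An arrow in the drawing marks a ligand atom that lends electrons to the metal, and neighbouring carbons with arrows are held side-on as one unit.

A: The step is the reduction of a carbonyl group by a ruthenium hydride and the amine bound beside it.

B: By the drawing, C4-H5 and O1-H3 form, and Ru5-H5 and N3-H3 break.

A: Both geometries and energies were computed with a neural network potential, OrbMol v2.

B: The aromatic ring on C4 faces the ring ligand of Ru5, and the opposite arrangement was not computed.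

A: This is a single step of the cycle, from a complex taken as already formed.

B: Take the forecast first.

A: The forecaster was given the drawing, the kind of step, the method and a note on the starting form, but no number. It expected one concerted passage through a six-membered ring, with the hydridic H5 running ahead of the acidic H3, which stayed mostly on N3 at the saddle, held to O1 by a strong hydrogen bond. The forecaster judged the ketone a poor acceptor, as the ring nitrogen pushes electron density through the aromatic ring into the carbonyl and reduction gives up that conjugation, with the bromines helping only modestly. It reasoned that the electron-rich benzene and the alkoxide oxygen made the hydride fairly strong, that the aromatic ring on C4 added a stabilising contact with the benzene, and that a start already holding the ketone by the hydrogen bond carried no association penalty, which led it to a modest barrier. It judged the step uphill, as the reduced ketone had lost the carbonyl conjugation, though the amido metal left behind was helped by nitrogen donation and the alcohol hydrogen bond. From that uphill step the forecaster expected a saddle point somewhat later than usual for such transfers, with the bond between C4 and H5 well short of full formation and the bond from Ru5 to H5 stretched.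

B: OrbMol v2 aims to copy ωB97M-V/def2-TZVPD, and a small network trained at that level on like steps corrected its electronic energies.

A: Then the energies.

B: Gas-phase electronic energy is meant, counted from the starting minimum.

A: The calculation found a 15.1 kcal/mol barrier, with 10.8 kcal/mol for the reverse step.

B: The start is one located arrangement of the partners, in one conformer, which need not be the lowest.

A: The end lies 4.3 kcal/mol above the start.

B: How did the forecast do on the energies? The guess for the barrier, 10.0 kcal/mol, proved 5.1 kcal/mol too low. The guess for the end minus the start, 7.0 kcal/mol, ended up 2.7 kcal/mol too high.

A: Zero-point energy is missing from the electronic energies, while a hydrogen moves in this step.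

B: How does the hydride stand at the transition state? At the saddle point C4-H5 stands at 1.37 Å, and Ru5-H5 is 1.82 Å at the transition state.

A: And the forecast there? On C4-H5 in the transition structure the forecaster gave 1.50 Å, which is 0.13 Å too long. The guess of 1.75 Å for Ru5-H5 in the transition structure turned out 0.07 Å too short.

B: What about the proton? O1-H3 stands at 1.60 Å in the transition structure, and N3-H3 comes to 1.06 Å in the transition state.

A: And the remaining bonds? O1-C4 is 1.28 Å at the transition state, and at the transition state Ru5-N3 is 2.14 Å.

B: How do the angles look? The angle N3-H3-O1 is 166° in the transition state, and at the saddle point the angle Ru5-H5-C4 comes to 150°.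

A: What stays open? The path runs through to the alcohol, and it is less sure that no ion pair, with the hydride alone moved, lies on the way behind a saddle point of its own.

B: And the bonds at the end points? Bond lengths at the start and the end are left out, as too few were checked.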